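The bonds to be made in `CC[C:7]#[N+:2][CH2-:6].C[CH:9]=[O:4]>>CC[C:7]1=[N:2][CH2:6][O:4][C@H:9]1C` are C7-C9 and C6-O4. As drawn, from left to right, this step is a 1,3-dipolar cycloaddition of a nitrile ylide to a carbonyl group. On the left, the nitrile ylide `[CH2-:6][N+:2]#[C:7]CC` carries an ethyl group on C7, which is triply bonded to N2; N2 bears the positive formal charge and is joined to the methylene carbon C6, which bears the negative one. Its partner, the aldehyde `C[CH:9]=[O:4]`, has a methyl group and a hydrogen on C9 and a double bond from C9 to O4. On the right stands one neutral molecule, `CC[C:7]1=[N:2][CH2:6][O:4][C@H:9]1C`, a five-membered ring of C7, N2, C6, O4 and C9. No pair of atoms bonded on the left comes apart as drawn; C9-O4 drops to a single bond. The triple bond of the ylide appears in the ring as a double bond, and neither formal charge remains. C9 is a stereocentre in the product, drawn in one configuration, and C6 is a ring methylene between N2 and O4. Electronic energies in the gas phase are used throughout; each reaction energy is taken between the separate, relaxed molecules of the two sides; only the level of the energy changes: the geometries are those of B3LYP-D3(BJ)/def2-SVP. For this step the calculation gives a reaction energy of -56.8 kcal/mol at B3LYP-D3(BJ)/def2-SVP and of -52.3 kcal/mol at B3LYP-D3(BJ)/def2-TZVP; that is a shift of +4.5 kcal/mol. Over 51 counted steps of this class, the same change of level shifts the reaction energy by +4.8 kcal/mol in the median, by +3.8 kcal/mol to +7.0 kcal/mol in eight of ten; this step is among those counted and lies inside that span. As to a further step of the class, add 4.8 kcal/mol to its reaction energy at B3LYP-D3(BJ)/def2-SVP to estimate the one at B3LYP-D3(BJ)/def2-TZVP, usually to within 2.2 kcal/mol, as far as that span reaches from the median; the margin tells how well the one level can stand in for the other in this class, not how accurate either is. On this step: -56.8 kcal/mol plus 4.8 kcal/mol gives -52.0 kcal/mol; the calculation at B3LYP-D3(BJ)/def2-TZVP has -52.3 kcal/mol, a gap of 0.3 kcal/mol, inside the margin.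

How often such an estimate holds was counted on some computed cases of the class; for further cases it may hold less often.

On the same geometries the more reliable ωB97M-V/def2-TZVP gives this step a reaction energy of -63.1 kcal/mol.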